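`C[CH:3]=[O:9].OO[C:7]1([OH:4])O[CH2:2]1`

A methyl group and a hydrogen sit on the carbonyl carbon C3 of the aldehyde, and C7 of the second molecule carries a hydroxyl group, a hydroperoxy group and two bonds of a three-membered ring: `C[CH:3]=[O:9].OO[C:7]1([OH:4])O[CH2:2]1>>C[CH:3]([OH:9])[CH2:2]O[C:7](OO)=[O:4]`. The steps classed with this one are steps that start from two molecules, taken from a public data set and computed anew; they share one pattern of bonds with it: a carbon-carbon bond forms, a hydrogen-oxygen bond forms, a carbon-carbon bond breaks, a hydrogen-oxygen bond breaks, a carbon-oxygen single bond becomes a double bond and a carbon-oxygen double bond becomes a single bond. Of a structure only the changing bonds, and which of them have an atom in common, decide on membership; 10 non-hydrogen atoms is the largest member's size.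

What is each molecule? One is an aldehyde, with C3 double-bonded to O9. The other has a ring made up of C7, the methylene carbon C2 and one oxygen, and the hydroxyl group on C7 consists of O4 and H4.

Which bonds change? C2-C7 breaks, which opens the ring, and C3-C2 forms. O4-H4 breaks and O9-H4 forms, with H4 passing from the hydroxyl oxygen on C7 to the aldehyde oxygen. C7-O4 rises to a double bond, and C3-O9 drops to a single bond. At the saddle point the reacting atoms form a ring of six atoms: C3, O9, H4, O4, C7 and C2.

What is new in the product? C3 now bears a hydroxyl group and C2 alongside its methyl group and hydrogen. C7 is now a carbonyl carbon, bearing the hydroperoxy group and the former ring oxygen, which links it to C2.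

The geometries come from B3LYP-D3(BJ)/def2-SVP; the barriers, electronic energies in the gas phase, count from the separated molecules. This step's barrier is 25.7 kcal/mol at B3LYP/def2-SVP and 19.9 kcal/mol at B3LYP-D3(BJ)/def2-SVP: it moves by -5.8 kcal/mol. Of its class 119 steps are computed alike: for them that move has a median of -6.4 kcal/mol, and eight of ten lie between -8.1 kcal/mol and -5.0 kcal/mol: this step lies inside that span. The barrier at B3LYP-D3(BJ)/def2-SVP of a next step computed alike is estimated by its barrier at B3LYP/def2-SVP with the class's median added, give or take 1.7 kcal/mol: in the class itself that held for eight of ten or more of the steps. Left as it stands, this step's 25.7 kcal/mol at B3LYP/def2-SVP lies 5.8 kcal/mol from its barrier at B3LYP-D3(BJ)/def2-SVP; with the median added the sum reads 19.3 kcal/mol and misses by 0.6 kcal/mol: within the allowance. This step belongs to the 119 steps counted.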